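`CC[B:2](CC)[CH2:8][C:5](C(F)(F)F)=[O:9]`

The bond B2-O9 has to be made and the bond B2-C8 broken in `CC[B:2](CC)[CH2:8][C:5](C(F)(F)F)=[O:9]>>CC[B:2](CC)[O:9][C:5](C(F)(F)F)=[CH2:8]`. The step drawn here, read from left to right, is a 1,3-shift of boron from carbon to oxygen in an alpha-boryl ketone. The reactant is a trifluoromethyl ketone: the carbonyl carbon C5 is double-bonded to O9 and bears the trifluoromethyl group and the methylene carbon C8. C8 carries two hydrogens and B2. Boron has three neighbours in this molecule, C8 and the two ethyl carbons, and two atoms, C8 and C5, lie between it and O9 along the chain B2, C8, C5, O9. O9 has C5 as its single neighbour. In the product, C8-C5 rises to a double bond and C5-O9 drops to a single bond. O9 now links B2 to C5, and boron has O9 and the two ethyl carbons as its neighbours. C5 bears O9, the trifluoromethyl group and the doubly bonded C8, and C8 has become a methylene end with two hydrogens. Both barriers count from the reactant at its lowest located minimum, at B3LYP-D3(BJ)/def2-SVP in the gas phase, with geometries and harmonic frequencies of that level; in this class one molecule passes through the saddle point. No vibration is ever at rest; what all of them keep at absolute zero is the zero-point energy, and its change enters the barrier. With zero-point energy the barrier of this step reads 15.0 kcal/mol, in electronic energy 15.1 kcal/mol: they differ by the correction, -0.1 kcal/mol. A median correction of -1.4 kcal/mol comes from 88 counted steps of the class; the range -2.0 kcal/mol to -0.1 kcal/mol covers four of five; the step told here lies at the upper end of that range. A margin of 1.3 kcal/mol around the electronic barrier less 1.4 kcal/mol took in at least four in five of these steps: keep it for a further step. Here: 15.1 kcal/mol less 1.4 kcal/mol leaves 13.7 kcal/mol, against 15.0 kcal/mol computed: 1.3 kcal/mol apart, inside the margin.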